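`Clc1ccc([C:4]#[N+:8][S-:3])cc1.C[C:7](C=O)=[CH2:6]>>C[C@@:7]1(C=O)[S:3][N:8]=[C:4](c2ccc(Cl)cc2)[CH2:6]1`

`Clc1ccc([C:4]#[N+:8][S-:3])cc1.C[C:7](C)=[CH2:6]>>C[C:7]1(C)[S:3][N:8]=[C:4](c2ccc(Cl)cc2)[CH2:6]1`

Each of the two reactions drawn here, read from left to right, is a 1,3-dipolar cycloaddition of a nitrile sulfide to an alkene.

The single change between the two structures is the group on C7: the formyl member carries a formyl group there, the methyl member a methyl group. Both members start from the same nitrile sulfide, a chain of C4, N8 and S3 with a triple bond between C4 and N8, a positive formal charge on N8 and a negative one on S3; C4 bears a phenyl ring with a chlorine atom in the para position. Its partner is a terminal alkene, in which C6 is the methylene end and C7, doubly bonded to it, bears a methyl group in both members besides the group that varies. The alkene is methacrolein in the formyl member and isobutene in the methyl member. In both reactions two bonds form, C4-C6 and S3-C7, and no bond breaks as drawn. C6-C7 drops to a single bond, and C4-N8, triple in the reactant, is double in the product. The varied group sits directly on C7, an atom that gains a bond. Each product is a five-membered ring of S3, N8, C4, C6 and C7, with the chlorophenyl ring on C4. In the formyl product C7 holds four different groups and is drawn as one enantiomer; in the methyl product it holds two methyl groups and is no stereocentre.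

Both members' barriers are counted from the separated molecules; each structure is the one optimised at B3LYP-D3(BJ)/def2-SVP, whatever the level of its energy; a gap is called only where it is larger than 1.0 kcal/mol; every barrier below is an electronic energy in the gas phase.

The formyl member comes to a barrier of 12.1 kcal/mol at B3LYP/def2-SVP, the methyl member to one of 14.8 kcal/mol; between the two lies a gap of 2.7 kcal/mol, the formyl member being the lower.

At B3LYP-D3(BJ)/def2-SVP the calculation gives 2.8 kcal/mol for the formyl member and 6.0 kcal/mol for the methyl member, a gap of 3.2 kcal/mol with the formyl member as the lower.

From B3LYP/def2-SVP to B3LYP-D3(BJ)/def2-SVP the formyl member's barrier moves by -9.3 kcal/mol and the methyl member's by -8.8 kcal/mol: the gap (the methyl member's barrier less the formyl member's) goes from +2.7 kcal/mol to +3.2 kcal/mol and so moves by 0.5 kcal/mol.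

Taking the counted pairs of the class together, 522 pairs of 364 reactions, a barrier's move has a median size of 9.3 kcal/mol, a gap's move one of 0.6 kcal/mol, and eight of ten gaps move by no more than 1.8 kcal/mol; the order that is called at B3LYP/def2-SVP, in 317 pairs, stands at B3LYP-D3(BJ)/def2-SVP in 227, is turned round in 8 and is too close to call in 82; this pair is among those counted.

With a further pair of the class in view, the gap at B3LYP-D3(BJ)/def2-SVP is estimated as the gap at B3LYP/def2-SVP, plus or minus 1.8 kcal/mol in eight cases of ten; against a gap's 0.6 kcal/mol, a barrier's own median move is 9.3 kcal/mol: twice as much or more; these numbers are on the change of level alone, not on how true either level is.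

Here the gap moves by 0.5 kcal/mol and so lies within the 1.8 kcal/mol that eight of ten keep; the pair's order holds: the formyl member has the lower barrier at B3LYP/def2-SVP and at B3LYP-D3(BJ)/def2-SVP.

How often such an estimate holds was counted on some computed cases of the class; for further cases it may hold less often.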